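In `CO[C:9]1=[CH:2][CH:5]=[CH:6]C1.FC(F)C[CH:7]=[O:8]>>CO[C@@:9]12C[C@@H:6]([CH:5]=[CH:2]1)[C@@H:7](CC(F)F)[O:8]2` the methoxy group stands on C9, one end of the diene, and the other end, C6, carries a hydrogen atom and no group. C9 and C6 are also joined through a methylene carbon, which closes a five-membered ring with C2 and C5. The aldehyde `[O:8]=[CH:7]CC(F)F` brings C7 and O8, and C7 bears a hydrogen atom and a methylene carbon that leads on to a carbon with two fluorine atoms. This aldehyde is the same in all four members. The group on C9 is what varies: a chlorine atom in `Cl[C:9]1=[CH:2][CH:5]=[CH:6]C1`, a methyl group in `C[C:9]1=[CH:2][CH:5]=[CH:6]C1` and an ethyl group in `CC[C:9]1=[CH:2][CH:5]=[CH:6]C1`. Read by the atom bonded to C9, the members fall into three sets: oxygen in the methoxy member, chlorine in the chloro member, and carbon in the methyl and ethyl members, which differ by one methylene unit.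

In each member two bonds form, C6-C7 and C9-O8, and the reacting atoms form a ring of six atoms at the transition state. The drawn structures show the other changes: C7-O8 drops to a single bond, C2-C9 and C6-C5 each drop to a single bond, and C5-C2 gains double-bond character. In the product `CO[C@:9]12[CH:2]=[CH:5][C@H:6](C1)[C@@H:7](CC(F)F)[O:8]2` C9 carries both the methoxy group and O8.

The forecaster reasoned that the aldehyde would be the electron-poor partner and that anything raising the electron density of the diene should lower the barrier. It reasoned that the group on C9 should act most strongly at the atom that bonds to oxygen. The forecaster expected that the methoxy group would give the lowest barrier by placing its lone pair right on C9. The forecaster judged that the methyl and ethyl groups would donate weakly and almost alike. The forecaster thought that the slightly larger ethyl group would put its member just above the methyl member. The forecaster expected that the chloro group would withdraw electron density from C9 and give the highest barrier.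

Unless something else is named, barriers are counted from the separated molecules and given in electronic energy, in the gas phase, at ωB97M-V/def2-TZVP//B3LYP-D3(BJ)/def2-SVP. The blind forecast that the barriers would rise in the order the methoxy member, the methyl member, the ethyl member and the chloro member holds as far as the calculation tells them apart: in rising order of the barrier in electronic energy above the separated molecules at ωB97M-V/def2-TZVP//B3LYP-D3(BJ)/def2-SVP in the gas phase: the methoxy member, 11.3 kcal/mol; the methyl member, 14.5 kcal/mol, and the ethyl member, 14.8 kcal/mol, about the same; the chloro member, 18.9 kcal/mol. Across the four members the calculation spans a range of 7.6 kcal/mol between the lowest and the highest value of the barrier in electronic energy above the separated molecules at ωB97M-V/def2-TZVP//B3LYP-D3(BJ)/def2-SVP in the gas phase in the series.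

Now the reaction energy of each member. In rising order of the reaction energy in electronic energy between the separate, relaxed molecules of the two sides at ωB97M-V/def2-TZVP//B3LYP-D3(BJ)/def2-SVP in the gas phase: the methoxy member, -17.1 kcal/mol, and the ethyl member, -17.0 kcal/mol, and the methyl member, -16.8 kcal/mol, about the same; the chloro member, -14.8 kcal/mol.

The next quantity is the progress of the two new bonds at the saddle point. By bond order is meant the Wiberg bond order in the IAO basis, at B3LYP-D3(BJ)/def2-SVP. How far has C9-O8 come? In rising order of the share of its change in bond order that C9-O8 has made at the transition state: the methoxy member, 24%; the chloro member, 30%, and the methyl member, 31%, and the ethyl member, 32%, about the same. The other new bond is C6-C7. C6-C7 stands at 55% of its change in bond order at the transition state of the methoxy member, and C6-C7 stands at 57% of its change in bond order at the transition state of the chloro member. C6-C7 stands at 54% of its change in bond order at the transition state of the methyl member, and C6-C7 stands at 53% of its change in bond order at the transition state of the ethyl member.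

How evenly the bonds change is expressed by the synchronicity. The calculation finds a synchronicity of 0.61 at the transition state of the methoxy member and a synchronicity of 0.69 at the transition state of the chloro member. The two remaining members come with a synchronicity of 0.74 at the transition state of the methyl member and a synchronicity of 0.75 at the transition state of the ethyl member.

Each member also has its own place on the path. C6-C7 is further along than C9-O8 at the transition state of the methoxy member, and the transition state of the methoxy member is early. At the transition state of the chloro member, C9-O8 is less advanced than C6-C7, and the transition state of the chloro member is central. The transition state of the methyl member is central, and the transition state of the ethyl member is central.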